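`[F:9][C:7][F:8].CC(C)(c1ccc(Br)cc1)[C:6]#[CH:2]`

Question: which bonds change between the labelled atoms of this step, and what sits at each reacting atom? Two fluorine atoms, F8 and F9, sit on C7, one hydrogen sits on C2, and C6 bears a carbon that carries two methyl groups and a benzene ring: `[F:9][C:7][F:8].CC(C)(c1ccc(Br)cc1)[C:6]#[CH:2]>>CC(C)(c1ccc(Br)cc1)[C:6]1=[CH:2][C@:7]1([F:9])[F:8]`. The step drawn here, read from left to right, is an addition of a singlet carbene to an alkyne (a cyclopropene forms). The left-hand molecule is the carbene, whose C7 has two bonds in all, both to fluorine, and is its only carbon. The right-hand molecule is the alkyne, with a triple bond between C2 and C6 at the end of its chain. C2 is the terminal carbon of that chain. The carbon attached to C6 bears no hydrogen. On the benzene ring the bromine stands para to this carbon. Two bonds form, C7-C2 and C7-C6, and both end at the carbene carbon. C2-C6 drops to a double bond. The product is built on a three-membered ring of C2, C6 and C7, with the double bond inside the ring. In the product C7 has four bonds, two to ring carbons and two to fluorine. As its zero a barrier has the separated molecules; a solvent model enters by single points alone, on the geometries optimised in the gas phase; the level is B3LYP-D3(BJ)/def2-SVP throughout, and the kind of energy is electronic. For this step a barrier of 4.2 kcal/mol in the gas phase stands beside one of 4.8 kcal/mol in a conductor-like polarizable continuum model of toluene: a change of +0.6 kcal/mol. Taking the 101 counted steps of the class together, the same change of medium shifts the barrier by +0.7 kcal/mol in the median, and by +0.5 kcal/mol to +1.0 kcal/mol in eight of ten; this step, itself counted, lies within that span. Turning to a further step of this class, add 0.7 kcal/mol to its barrier in the gas phase to estimate the one in the conductor-like model of toluene, plus or minus 0.3 kcal/mol, the farthest that the span runs from its median; the margin is as wide as the shift scatters in the class and says nothing of a model's accuracy. For the step at hand, 4.2 kcal/mol plus 0.7 kcal/mol gives 4.9 kcal/mol; the calculation in the conductor-like model of toluene gives 4.8 kcal/mol; the gap, 0.1 kcal/mol, lies inside the margin; with nothing added the gap would be 0.6 kcal/mol. This step's gas-phase barrier is better taken from ωB97M-V/def2-TZVP, which on the same geometries gives 11.2 kcal/mol.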